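How far have the two new ring bonds come by the time this pair of molecules crosses its transition state? The reaction as drawn is `COC[C:8]#[N+:2][CH2-:1].c1coc([C:4]#[N:5])n1>>COC[C:8]1=[N:2][CH2:1][N:5]=[C:4]1c1ncco1`.

As drawn, from left to right, this step is a 1,3-dipolar cycloaddition of a nitrile ylide to a cyano group.

Here partner A is `[CH2-:1][N+:2]#[C:8]COC`, which bears C1, N2 and C8, and partner B is `[N:5]#[C:4]c1ncco1`, which bears C4 and N5. Reading the drawing from left to right, two bonds form: C8-C4 and C1-N5. The drawn product holds a five-membered ring. On partner A, C8 carries a methoxymethyl group, C1 is a methylene end, and N2-C8 drops to a double bond. On partner B, C4 carries an oxazole ring, and C4-N5 drops to a double bond. The structures alone leave several matters open. How long are the forming bonds at the saddle point, and how much bond order has each acquired? Which partner gives electrons to the other? What does it cost to bend each partner into shape? How high is the barrier, and where does the step end?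

Begin with the geometry. The optimised saddle point, which has a single imaginary frequency of 187i cm-1, shows lengths of 2.22 Å for C8-C4 and 2.60 Å for C1-N5 at the transition state. The product end of the path has a C8-C4 distance of 1.50 Å at the product end of the path and a C1-N5 distance of 1.45 Å.

Distances give only part of the answer to the opening question, and bond orders supply the rest. The charges are IAO charges and the bond orders are of Wiberg's kind, in the IAO basis, at B3LYP-D3(BJ)/def2-SVP. The forming bonds show a C8-C4 bond order of 0.27 at the transition state and a C1-N5 bond order of 0.16. Two bonds of the partners show a C4-N5 bond order of 2.56 and a C1-N2 bond order of 1.57. On average the two forming bonds stand at 21% of their change in bond order, and the transition state is early.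

The question of electron flow leads to the frontier orbitals, and from there to the energies of the step. Unless something else is named, barriers are counted from the separated molecules and given in electronic energy with zero-point energy, in the gas phase, at ωB97X-D/def2-TZVP//B3LYP-D3(BJ)/def2-SVP. For the orbitals, the gap from the HOMO of partner B to the LUMO of partner A at B3LYP-D3(BJ)/def2-SVP, 7.5 eV, is larger than the gap from the HOMO of partner A to the LUMO of partner B at B3LYP-D3(BJ)/def2-SVP, 3.5 eV. The charges can be followed along the path at one reacting atom of each partner. Partner A shows a charge of -0.11 e on C8 at the reactant end of the path and a charge of 0.02 e on C8 at the transition state. Partner B shows a charge of -0.20 e on N5 at the reactant end of the path and a charge of -0.29 e on N5 at the transition state.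

Next comes the price of reaching this geometry. For the bending of the two partners, the electronic distortion energy of partner A at B3LYP-D3(BJ)/def2-SVP in the gas phase, 7.7 kcal/mol, and that of partner B, 8.4 kcal/mol, are about the same. Beside these costs stands an electronic interaction energy of -17.5 kcal/mol between the two distorted partners at the transition state at B3LYP-D3(BJ)/def2-SVP in the gas phase.

How high, then, is the climb? The computed profile has a barrier of 4.3 kcal/mol above the separated molecules, in electronic energy with zero-point energy at ωB97X-D/def2-TZVP//B3LYP-D3(BJ)/def2-SVP in the gas phase. In the calculation, the step closes with a -64.3 kcal/mol reaction energy between the separate, relaxed molecules of the two sides, in electronic energy with zero-point energy at ωB97X-D/def2-TZVP//B3LYP-D3(BJ)/def2-SVP in the gas phase.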